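`NC(=O)[CH2:10]/[CH:8]=[CH:9]\[CH:2]=[CH:3]/[CH:4]=[CH2:5]>>NC(=O)/[CH:10]=[CH:8]/[CH:9]=[CH:2]\[CH:3]=[CH:4]/[CH3:5]`

`C1CC([CH2:10]/[CH:8]=[CH:9]\[CH:2]=[CH:3]/[CH:4]=[CH2:5])C1>>C1CC(/[CH:10]=[CH:8]/[CH:9]=[CH:2]\[CH:3]=[CH:4]/[CH3:5])C1`

The pair shown is made of two reactions of a single class: from left to right as drawn, a [1,7]-sigmatropic hydrogen shift each time.

The single change between the two structures is one group: the carbamoyl member has a carbamoyl group, a carbon atom bearing a double-bonded oxygen and an amino nitrogen, and the cyclobutyl member has a cyclobutyl group, a four-membered carbon ring attached through one of its ring atoms. The left-hand side of each reaction is an open chain of seven carbon atoms, in the sequence C10, C8, C9, C2, C3, C4, C5. In it, C10 carries H10 and C5 is a methylene end, and the chain holds three carbon-carbon double bonds. The right-hand side is a chain of the same atoms, with three carbon-carbon double bonds in other positions. C5 is now a methyl end that carries the former H10, and C10 is a doubly bonded carbon. The bond H10-C5 forms and H10-C10 breaks. C10-C8, C9-C2 and C3-C4 each rise to a double bond; C8-C9, C2-C3 and C4-C5 each drop to a single bond. On both sides the changed group stands directly on C10, an atom whose bonds change, and C5 lies at the other end of the chain, six bonds away from C10.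

The reaction energies compared are electronic ones, from the single level B3LYP-D3(BJ)/def2-SVP; the same structures, those optimised in the gas phase, are used in both media; right-hand side less left-hand side, taken between the reactant and the product, each at its lowest located minimum: that is either member's reaction energy; which member has the lower, that is the more negative, reaction energy is said only for differences above 1.0 kcal/mol.

For the reaction energy in the gas phase the calculation returns -5.1 kcal/mol for the carbamoyl member and -3.4 kcal/mol for the cyclobutyl member: a difference of 1.7 kcal/mol, and the carbamoyl member lies lower.

The reaction energies in a conductor-like polarizable continuum model of acetonitrile are -6.1 kcal/mol (the carbamoyl member) and -3.5 kcal/mol (the cyclobutyl member), so that the carbamoyl member lies 2.6 kcal/mol lower.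

On paper, the cyclobutyl member's reaction forwards and the carbamoyl member's backwards add up to an exchange, whose energy is the cyclobutyl member's reaction energy less the carbamoyl member's.

The carbamoyl member's reaction energy shifts by -1.0 kcal/mol between the gas phase and the conductor-like model of acetonitrile; the cyclobutyl member's shifts by -0.1 kcal/mol: the difference goes from +1.7 kcal/mol to +2.6 kcal/mol, a change of 0.9 kcal/mol.

Within the class (140 counted pairs from 63 reactions), signs aside, the median is 0.2 kcal/mol for a reaction energy's shift and 0.2 kcal/mol for a difference's change, and 0.6 kcal/mol bounds the change in eight pairs out of ten; a lower member is named in the gas phase in 90 pairs; in the conductor-like model of acetonitrile that member stays lower in 87, gives way in none, and the call is too close in 3; this pair is part of that count.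

If the pair is a new one of this class, take the difference in the conductor-like model of acetonitrile to be its value in the gas phase: within 0.6 kcal/mol of that value eight times out of ten; of the 90 ranked pairs the ranking survives in 87; for a single reaction energy the median shift, 0.2 kcal/mol, is not above the 0.2 kcal/mol by which a difference changes; whether the continuum model is right in itself, these counts do not say.

This pair's own difference changes by 0.9 kcal/mol between the two settings, outside the rule's 0.6 kcal/mol; the ranking is the same both times: the carbamoyl member lies lower in the gas phase and in the conductor-like model of acetonitrile.

How often such an estimate holds was counted on some computed cases of the class; for further cases it may hold less often.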